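Here on the board is the drawing that meets the first glance: `c1cccc(-n2[c:4](CO)[cH:2][cH:3]c2/C=C2/c3c(C(O2)=O)c([nH]c(c3)C)=O)c1.F[C:1](F)F>>Cc1[nH]c(=O)c2C(O/C(=C\C3=[CH:3][C@@H:2]([C:4](CO)N3c3ccccc3)[C:1](F)(F)F)c2c1)=O`. What happens here is an attack of a small carbon radical on a carbon of a five-membered aromatic ring.

At first sight the forecaster thought of a polar match between the two partners. The forecaster reasoned that the trifluoromethyl radical should be strongly electrophilic and that the pyrrole ring should be a good electron donor. The forecaster judged that attack at C2 should be easy with only hydrogen on that carbon. The forecaster thought the lactone-linked alkene would weaken the donor ability somewhat. The forecaster assumed that additions of this radical to simple arenes would give a yardstick, and that a pyrrole should sit at the low end of that range. The forecaster expected dispersion and polar attraction to help in so large a substrate. The forecaster reasoned that forming a strong carbon-carbon bond should release considerable energy. The forecaster concluded that the transition state should be early, with the forming bond long. The forecaster inferred one figure for the barrier and one for C2-C1 at the transition state.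

Let us now read the drawing ourselves, slowly. The substrate has a five-membered ring with one nitrogen, and that nitrogen bears a phenyl group. Around the ring from the nitrogen we meet C4 with the hydroxymethyl group, then C2 and C3 with one hydrogen each, then a carbon that carries the exocyclic alkene. In the product, C2 bears the trifluoromethyl group and one hydrogen, C4 carries the unpaired electron, and the new bond is C2-C1.

We write one line on the board for all that comes next: numbers mean gas-phase electronic energy, counted from the separate molecules. Both geometries and energies were produced by OrbMol v2, which is a neural network potential.

Across the step as a whole we have a reaction energy of -20.4 kcal/mol, between the separate, relaxed molecules of the two sides. Between the two sides stands the saddle point, with a barrier of 3.1 kcal/mol. The blind forecast of 2.5 kcal/mol for the barrier turned out 0.6 kcal/mol too low. The path began from one initial conformer.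

Now we turn to the geometry, and we take the ring bonds at C2 one at a time. In the ring we read a C2-C4 distance of 1.38 Å at the path's reactant end, a C2-C4 distance of 1.41 Å at the saddle and a C2-C4 distance of 1.50 Å in the path's last minimum. The neighbouring ring bond gives a C3-C2 separation of 1.41 Å at the reactant end of the path, a C3-C2 distance of 1.44 Å at the saddle and a C3-C2 distance of 1.51 Å in the path's last minimum. That leaves the bond we have been waiting for. The new bond shows C2-C1 measuring 1.53 Å at the path's end and a C2-C1 distance of 2.15 Å in the transition structure. The guess of 2.35 Å for C2-C1 lay 0.20 Å too long. The potential imitates ωB97M-V in def2-TZVPD. A correction fitted to DFT on steps of this kind raised the energy of the separated reactants by four tenths of a kcal/mol.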